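The step as drawn is `CC(C)C[C:7]([C:1](C)=[O:8])=[C:3]=[O:5].C[CH:2]=[O:4]>>CC(C)C[C:7]1=[C:1](C)[O:8][C@@H:2](C)[O:4][C:3]1=[O:5]`. As drawn, from left to right, this step is a [4+2] cycloaddition of an alpha-oxoketene with a carbonyl compound to a 1,3-dioxin-4-one.

The ketene partner is `C[C:1](=[O:8])[C:7](=[C:3]=[O:5])CC(C)C`. Its ketene unit runs C7, C3, O5, with a double bond from C7 to C3 and another from C3 to O5. C3 carries nothing beyond those two neighbours. C7 carries two groups: an isobutyl group, joined through its methylene carbon, and an acetyl group. The acetyl carbon is C1; it bears a methyl group and is double-bonded to O8. So O8, C1, C7 and C3 make a run of four atoms with a double bond at each end, and the single bond C1-C7 joins the two. The carbonyl partner is acetaldehyde, `C[CH:2]=[O:4]`. Its carbonyl carbon C2 bears a methyl group and a hydrogen, and its oxygen O4 carries nothing else.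

Two bonds form and none breaks. The acetyl oxygen bonds to the aldehyde carbon: O8-C2 forms. The aldehyde oxygen bonds to the ketene carbon: C3-O4 forms. Within the run of four atoms, O8-C1 drops to a single bond, C7-C3 drops to a single bond, and C1-C7 rises to a double bond. C2-O4 also drops to a single bond. The bond from C3 to O5 is drawn double on both sides of the arrow.

The product, `C[C:1]1=[C:7](CC(C)C)[C:3](=[O:5])[O:4][C@H:2](C)[O:8]1`, has a new six-membered ring of O8, C2, O4, C3, C7 and C1. C2 now bears two ring oxygens beside its methyl group and hydrogen, and it is a stereocentre, drawn as one configuration. C3 is now a ring carbonyl carbon.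

On geometries from B3LYP-D3(BJ)/def2-SVP throughout: electronic energies in the gas phase, with barriers from the separated molecules. Between B3LYP/def2-SVP and B3LYP-D3(BJ)/def2-SVP this step's barrier moves by -5.8 kcal/mol: from 8.9 kcal/mol to 3.1 kcal/mol. The 44 steps of its class computed alike show -6.6 kcal/mol in the median for that change, eight of ten between -7.9 kcal/mol and -5.4 kcal/mol: this step lies inside that span. In eight of ten or more of these steps the class's median, added to the barrier at B3LYP/def2-SVP, gave the barrier at B3LYP-D3(BJ)/def2-SVP to within 1.3 kcal/mol: on a next step of the class computed alike allow for that much. For this step too the sum came within the allowance: 2.3 kcal/mol, 0.8 kcal/mol from its barrier at B3LYP-D3(BJ)/def2-SVP; taken as it is, the barrier at B3LYP/def2-SVP misses that at B3LYP-D3(BJ)/def2-SVP by 5.8 kcal/mol; this step is itself among the 44 steps counted.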